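Student: Which bonds change in this step, and how high is its barrier?

Tutor: Start with the groups on and next to the reacting atoms, which can be read off the drawing: `O=C1CC[N+:3](=[CH2:6])[N-:1]1.CCC[CH:4]=[CH2:5]>>CCC[C@@H:4]1[CH2:6][N:3]2CCC(=O)[N:1]2[CH2:5]1`. The step drawn here, read from left to right, is a 1,3-dipolar cycloaddition of an azomethine imine to an alkene. The cyclic molecule is a five-membered ring of a carbonyl carbon, two methylene carbons, N3 and N1. N1 carries the negative formal charge and is bonded to the carbonyl carbon and to N3. N3 carries the positive formal charge, has a ring methylene as a neighbour, and is joined by a double bond to C6, a methylene end outside the ring. The alkene has two reacting carbons: C5 is its methylene end, and C4 carries a propyl group and one hydrogen. Two bonds form: C6-C4 is one new bond and N1-C5 the other. C6-N3 drops to a single bond, and C4-C5 drops to a single bond. The product has two five-membered rings fused through the nitrogen-nitrogen bond, neither nitrogen has a formal charge, and C4 is a stereocentre. The geometries are those optimised in the gas phase, and a solvent model enters by single-point energies on them; every barrier here is an electronic energy at B3LYP-D3(BJ)/def2-SVP; a barrier is counted from the separated molecules. From a conductor-like polarizable continuum model of acetonitrile to the SMD (solvation model based on density) continuum model of acetonitrile this step's barrier goes from 10.6 kcal/mol to 9.9 kcal/mol: the change of model shifts the barrier by -0.7 kcal/mol. Among the steps counted for the class, 247 in all, the barrier shifts by a median of -0.7 kcal/mol, in eight of ten steps by -1.2 kcal/mol to -0.4 kcal/mol; this step, itself counted, lies within that span. For a further step that belongs to this class, the estimate of the barrier in the SMD model of acetonitrile is the value in the conductor-like model of acetonitrile less 0.7 kcal/mol; the margin that goes with the estimate is 0.5 kcal/mol, the span's greatest distance from the median; no error of a continuum model is in that margin, only the spread of the shift; at 0.5 kcal/mol the margin is over half of the median's 0.7 kcal/mol: the rule says which way the barrier shifts rather than how far. For the step at hand, 10.6 kcal/mol less 0.7 kcal/mol gives 9.9 kcal/mol, the very value computed in the SMD model of acetonitrile, to the tenth; had nothing been taken off, 0.7 kcal/mol would lie between the two.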